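In `N[CH2:1]CC[CH:7]=[O:6]>>N[CH:1]1CC[CH:7]1[OH:6]` two bonds have to be made and one broken: C1-C7 and O6-H1 form, C1-H1 breaks, and C7-O6 drops to a single bond. By its class are meant the steps of two public data sets, computed anew, that share its pattern of bonds formed, broken and changed in order between the same elements. The reactant is an open chain of four carbon atoms with an amino group at one end and an aldehyde group at the other. C1 is the methylene carbon that bears the nitrogen; it also carries two hydrogens, one of which is H1, and its remaining bond runs into the chain. C7 is the aldehyde carbon: it bears one hydrogen, is double-bonded to O6 and is joined to the chain on its other side. Two methylene groups stand between C1 and C7, and none of their bonds changes in this step. The bond from C1 to the nitrogen is drawn the same on both sides, and so are the two hydrogens of the amino group. Both structures are drawn neutral, and one molecule gives one molecule, so reactant and product are isomers. H1 passes from C1 to O6 within the same molecule, while C1 and C7, the two ends of the carbon chain, become bonded to each other. At the saddle point the reacting atoms C1, H1, O6 and C7 form a ring of four atoms. The product is a cyclobutane, a carbocycle of four carbon atoms closed by the new bond C1-C7. C1 now bears the amino group and one hydrogen with C7 in the place of H1, and C7 bears one hydrogen and a hydroxyl group made up of O6 and the former H1. On geometries from B3LYP-D3(BJ)/def2-SVP throughout: electronic energies in the gas phase, with barriers from the minimum at the reactant end of the path. The barrier of this step: 87.2 kcal/mol at M06-2X/def2-TZVP; 87.3 kcal/mol at ωB97M-V/def2-TZVP; the move, +0.1 kcal/mol. For that change the class's median is -0.4 kcal/mol over 95 steps computed alike; eight of ten lie between -1.8 kcal/mol and +0.6 kcal/mol; this step lies inside that span. Between M06-2X/def2-TZVP and ωB97M-V/def2-TZVP the class's median move is small, -0.4 kcal/mol: on a next step of this class computed alike it is the allowance that counts: 1.4 kcal/mol around the barrier at M06-2X/def2-TZVP with the median added, as in eight of ten or more of these steps. On this step itself 87.2 kcal/mol with the median added gives 86.8 kcal/mol, 0.5 kcal/mol from the 87.3 kcal/mol at ωB97M-V/def2-TZVP: within that allowance; without the median added the miss is 0.1 kcal/mol; this step is itself among the 95 steps counted.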